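Which bonds have to be made and broken, and between which labelled atoms, in `C[C:9]1(C)[O:7][CH:4]=[C:2]1C(F)(F)F>>C[C:9](C)=[C:2](C(F)(F)F)[CH:4]=[O:7]`?

As drawn, from left to right, this step is a four-electron ring opening of a 2H-oxete.

O7-C9 breaks, and it is the one bond that is gone outright. The product holds no link between two atoms that were unbonded in the reactant. What is new there lies in the bond types. C2-C9 rises to a double bond. O7-C4 rises to a double bond. C4-C2 drops to a single bond.

What is the molecule on the left? The reactant `C[C:9]1(C)[O:7][CH:4]=[C:2]1C(F)(F)F` is a four-membered ring of one oxygen and three carbons, running O7, C4, C2, C9 and back to O7. Its one double bond lies between C4 and C2, and O7 has two neighbours, C4 and C9.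

What is the molecule on the right? The product `C[C:9](C)=[C:2]([CH:4]=[O:7])C(F)(F)F` is an open chain with an aldehyde group, made up of C4 and O7, on C2. O7 has C4 as its one neighbour.

What sits at the reacting atoms? C9 carries two methyl groups, C2 carries the trifluoromethyl group, and C4 carries one hydrogen.

The geometries come from B3LYP-D3(BJ)/def2-SVP and stay the same at both levels; reaction energies are differences between the reactant and the product, each at its lowest located minimum; electronic energies in the gas phase are used throughout.

At B3LYP-D3(BJ)/def2-SVP this step's reaction energy is -21.1 kcal/mol; at ωB97M-V/def2-TZVP it is -16.9 kcal/mol, a shift of +4.2 kcal/mol.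

Over 319 counted steps of this class, the median shift is +4.3 kcal/mol, with eight of ten between +2.6 kcal/mol and +5.8 kcal/mol; this step, one of those counted, lies inside that span.

With a further step of this class in hand, add 4.3 kcal/mol to its reaction energy at B3LYP-D3(BJ)/def2-SVP to estimate the one at ωB97M-V/def2-TZVP, allowing 1.7 kcal/mol (how far the span above reaches from its median); the margin tells how well the one level can stand in for the other in this class, not how accurate either is.

For this step the rule yields -21.1 kcal/mol plus 4.3 kcal/mol, that is -16.8 kcal/mol, against -16.9 kcal/mol at ωB97M-V/def2-TZVP; 0.1 kcal/mol apart, inside the margin.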